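The forecaster thought at once of a ring of reacting atoms, and it reasoned from that ring toward a barrier and toward two lengths. Let us put the structures up so that we can see what it was looking at. The reactant is `C#[C:6][CH:3](N)/[CH:1]=[CH:2]\[CH3:9]`, and the products are `N/[CH:3]=[CH:1]/[CH:2]=[CH2:9]` and `C#[CH:6]`. Reading the drawings, we see that C9-H9 breaks, C3-C6 breaks and C6-H9 forms. C9-C2 rises to a double bond, C1-C2 drops to a single bond, and C3-C1 rises to a double bond. The amino group stands on C3 in the reactant and in the product alike.

Now the reasoning. The forecaster argued that the lone pair of the amino group would feed the breaking carbon-carbon bond and the new double bond next to it. It reasoned that this should make the departure of the alkyne fragment cheaper. The forecaster thought that the alkyne carbon would take up the hydrogen willingly, since a strong bond to hydrogen would be made there. Against this, the forecaster reasoned that a methyl bond to hydrogen would have to be stretched and a whole carbon-carbon single bond given up. On the geometry, the forecaster pictured the hydrogen roughly in the middle between its two carbons, with the breaking bond to hydrogen stretched accordingly. It expected the breaking carbon-carbon bond to be considerably elongated, because it thought this cleavage the heavier motion and one that the amino group would encourage. With the hydrogen in the middle and the carbon-carbon bond partly gone, the forecaster judged that the transition state would be central.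

The energies are electronic energies at B3LYP-D3/TZVP in the gas phase, each side as the set optimised it, each molecule on its own: the energies and the saddle point come from the RGD1 data set, which assigned the saddle point to this reaction with a trained classifier and reports no path followed from it at a DFT level. Ours are the bond orders (Wiberg, IAO basis) and the IAO charges, at B3LYP-D3(BJ)/def2-SVP on the set's geometries.

We take the geometry of the six-membered ring at the saddle point, beginning with the hydrogen. The optimised structure has a C9-H9 distance of 1.48 Å at the transition state. On that bond, the forecast of 1.40 Å for C9-H9 is 0.08 Å shorter than the calculated value and counts as a hit. For the other side of the hydrogen we can write down that C6-H9 at the transition state, 1.29 Å, is shorter than C9-H9, 1.48 Å. Next we ask about the carbon-carbon bond that holds the alkyne fragment, and the calculation finds a C3-C6 distance of 1.94 Å at the transition state. The forecast of 2.15 Å for C3-C6 is 0.21 Å longer than the calculated value.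

Lengths are one view of the ring, and bond orders are the other. Among the three bonds of the carbon chain we see C9-C2 with a bond order of 1.35, C1-C2 with a bond order of 1.57 and C3-C1 with a bond order of 1.23. For the bonds that form and break we ask how far each has come: C6-H9 stands at 57% of its change in bond order, and C9-H9 stands at 61% of its change in bond order. For the carbon-carbon bond, C3-C6 stands at 51% of its change in bond order. Across the three, on average the three forming and breaking bonds stand at 56% of their change in bond order. As to where the saddle point lies between the two sides, the blind forecast that the transition state would be central holds: the saddle point is central.

That leaves the energies. Between the reactant and the two products the computed balance is a reaction energy that comes to 11.4 kcal/mol. For the way back we write on the board a reverse barrier above the separate products that comes to 39.0 kcal/mol. In the forward direction the saddle point gives a barrier above the reactant that comes to 50.4 kcal/mol. Concerning this height, the blind forecast of 40.0 kcal/mol for the barrier lies 10.4 kcal/mol under the calculated value.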